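`Fc1ccccc1[C:2](/[CH:6]=[CH:3]\[CH:7]=[CH2:8])=[O:4]`

Student: When a paper quotes a barrier for this ring closure, how far does that number depend on the level named beside it?

Tutor: Let us begin with the bonds. One bond has to be made, C8-O4, between the terminal methylene carbon of the dienone and the carbonyl oxygen. No bond is cut outright. The drawn double bonds move along the chain instead: C2-O4 drops to a single bond, C6-C2 rises to a double bond, C3-C6 drops to a single bond, C7-C3 rises to a double bond, and C8-C7 drops to a single bond. You can read all of this by setting the open chain `Fc1ccccc1[C:2](/[CH:6]=[CH:3]\[CH:7]=[CH2:8])=[O:4]` beside the closed product `Fc1ccccc1[C:2]1=[CH:6][CH:3]=[CH:7][CH2:8][O:4]1`. The product holds a six-membered ring made of O4, C2, C6, C3, C7 and C8, and the fluorophenyl group stays on C2 throughout.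

Now to your question. The saddle point and the minima on both sides were optimised once, and every other level is a single point on those structures. Before any energy, the convention: the level is B3LYP-D3(BJ)/def2-SVP in the gas phase and the energies are given in electronic energy, unless something else is named; a barrier is counted from the reactant at its lowest located minimum.

How high is the climb at the level that found the geometries, and where does the product lie? For the closure the calculation gives a barrier of 21.6 kcal/mol in electronic energy above the reactant at its lowest located minimum at B3LYP-D3(BJ)/def2-SVP in the gas phase. Beside it stands a reaction energy of -1.3 kcal/mol in electronic energy between the separate, relaxed molecules of the two sides at B3LYP-D3(BJ)/def2-SVP in the gas phase.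

What does the next level say of the same closure? Here the computed values are a barrier of 20.3 kcal/mol in electronic energy above the reactant at its lowest located minimum at PBE0-D3(BJ)/def2-SVP//B3LYP-D3(BJ)/def2-SVP in the gas phase and a reaction energy of -5.9 kcal/mol in electronic energy between the separate, relaxed molecules of the two sides at PBE0-D3(BJ)/def2-SVP//B3LYP-D3(BJ)/def2-SVP in the gas phase. As for the shift, going from B3LYP-D3(BJ)/def2-SVP to PBE0-D3(BJ)/def2-SVP//B3LYP-D3(BJ)/def2-SVP, in electronic energy in the gas phase, lowers the barrier, counted from the reactant at its lowest located minimum, by 1.3 kcal/mol.

And the third level, which also changes the basis set? Its single points yield a barrier of 23.4 kcal/mol in electronic energy above the reactant at its lowest located minimum at M06-2X/def2-TZVP//B3LYP-D3(BJ)/def2-SVP in the gas phase, along with a reaction energy of -4.6 kcal/mol in electronic energy between the separate, relaxed molecules of the two sides at M06-2X/def2-TZVP//B3LYP-D3(BJ)/def2-SVP in the gas phase. Against the level of the geometries, going from B3LYP-D3(BJ)/def2-SVP to M06-2X/def2-TZVP//B3LYP-D3(BJ)/def2-SVP, in electronic energy in the gas phase, raises the barrier, counted from the reactant at its lowest located minimum, by 1.8 kcal/mol.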